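`C[C:2](=O)[C@:7]1(C)[C:3](C)(C)[C@H:6]1C`

The ring of atoms in which the bonds change has four members at the saddle point, C2, C7, C3 and C6, and the step that passes through it is `C[C:2](=O)[C@:7]1(C)[C:3](C)(C)[C@H:6]1C>>C[C:2](=O)[C@H:6](C)[C:7](C)=[C:3](C)C`. A carbon-carbon bond forms, two carbon-carbon bonds break and a carbon-carbon single bond becomes a double bond: this step and the other members of its class, steps that start from one molecule, taken from two public data sets and computed anew, share this pattern of bonds. In the steps of one class the same bonds change and the same ones share an atom; the members have at most 10 non-hydrogen atoms.

What is the starting molecule? It is a cyclopropane that carries a ketone: C3, C6 and C7 close the three-membered ring, and each of them is substituted. C7 is quaternary and bears a methyl group and the acetyl group, whose carbonyl carbon is C2. C3 bears two methyl groups. C6 bears one methyl group and the one hydrogen on the ring.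

What happens at the carbonyl carbon? C2 is bonded to its oxygen, to its methyl group and to C7. C7-C2 breaks and C6-C2 forms: the acetyl group changes its carbon, from C7 to C6.

What becomes of the ring? C3-C6 breaks, and that opens the cyclopropane. C7-C3 rises to a double bond.

What is new in the product? It is an open-chain ketone in which C6 bears the acetyl group beside its methyl group and its hydrogen, and is the one stereocentre. C7, with one methyl group, and C3, with two, are the ends of a tetrasubstituted alkene.

One level throughout, B3LYP-D3(BJ)/def2-SVP, gas phase, geometries and harmonic frequencies included; in this class one molecule passes through the saddle point; each barrier is taken from the minimum at the reactant end of the path. Zero-point energy is what a molecule's vibrations keep at absolute zero; a barrier takes in its change from starting point to saddle point. A correction of -2.5 kcal/mol leads from this step's barrier of 68.4 kcal/mol in electronic energy to 65.9 kcal/mol with zero-point energy. Among 406 steps of this class the correction runs from -3.8 kcal/mol to -2.0 kcal/mol in four cases of five, with -2.8 kcal/mol as its median; the step told here lies inside that range. On a further step of the class take 2.8 kcal/mol off the electronic barrier and keep a margin of 1.0 kcal/mol: that held in at least four of five counted steps. The rule's answer for this step is 65.6 kcal/mol, the calculated barrier 65.9 kcal/mol; they part by 0.3 kcal/mol: inside the margin.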